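`N/[CH:6]=[C:3](/O)C[C:2](=O)[NH2:9]`

A: Two bonds have to be made and one has to go: C2-C3 forms, N9-C6 forms, and C2-N9 breaks. The starting point is `N/[CH:6]=[C:3](/O)C[C:2](=O)[NH2:9]`, an open chain in which N9 is the amide nitrogen on the carbonyl carbon C2.

B: And the other end?

A: `N[CH:6]([C:3]1(O)C[C:2]1=O)[NH2:9]`. C2 and C3 are already bridged by a methylene group, so the new bond C2-C3 closes a three-membered carbon ring. C2 keeps its carbonyl oxygen and C3 keeps its hydroxyl group.

B: What becomes of C3-C6?

A: It is drawn double in the reactant, and C3-C6 drops to a single bond in the product. C6 then carries two amino groups, its own and the migrated N9.

B: So N9 leaves C2 and lands on C6 while C2 attaches to C3. Which atoms take part at the saddle point?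

A: C2, C3, C6 and N9; at the saddle point the reacting atoms form a ring of four atoms.

B: How high is the climb, and at which level were the structures located?

A: The convention comes before any energy: what follows is electronic energy at B3LYP-D3(BJ)/def2-SVP in the gas phase wherever nothing else is named, with each barrier counted from the minimum at the reactant end of the path. For this migration the calculation gives a barrier of 77.7 kcal/mol in electronic energy above the minimum at the reactant end of the path at B3LYP-D3(BJ)/def2-SVP in the gas phase.

B: And where does the path end?

A: The calculation gives a reaction energy in electronic energy between the minima at the two ends of the path at B3LYP-D3(BJ)/def2-SVP in the gas phase that comes to 51.8 kcal/mol.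

B: What remains once the dispersion term is taken away?

A: The single points then give a barrier of 78.7 kcal/mol in electronic energy above the minimum at the reactant end of the path at B3LYP/def2-SVP//B3LYP-D3(BJ)/def2-SVP in the gas phase. As for the correction itself, at B3LYP-D3(BJ)/def2-SVP, in electronic energy, the D3(BJ) dispersion term moves the barrier, counted from the minimum at the reactant end of the path, by 0.9 kcal/mol, which counts as about the same.

B: And the reaction energy there?

A: The same single points give a reaction energy in electronic energy between the minima at the two ends of the path at B3LYP/def2-SVP//B3LYP-D3(BJ)/def2-SVP in the gas phase that comes to 52.5 kcal/mol.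

B: Now the remaining level. What does it give for the two quantities?

A: For the climb the calculation gives a barrier of 75.7 kcal/mol in electronic energy above the minimum at the reactant end of the path at ωB97M-V/def2-TZVP//B3LYP-D3(BJ)/def2-SVP in the gas phase. For the two ends it gives a reaction energy in electronic energy between the minima at the two ends of the path at ωB97M-V/def2-TZVP//B3LYP-D3(BJ)/def2-SVP in the gas phase that comes to 46.3 kcal/mol.

B: How does the barrier move against the level of the geometries?

A: In the calculation, set against B3LYP-D3(BJ)/def2-SVP, ωB97M-V/def2-TZVP//B3LYP-D3(BJ)/def2-SVP lowers the barrier, counted from the minimum at the reactant end of the path, by 2.0 kcal/mol, both in electronic energy in the gas phase.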